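`C[Si](C)(C)[N:7]=[N+:4]=[N-:6].C/[CH:9]=[CH:2]/[N+](=O)[O-]>>C[Si](C)(C)[N:7]1[N:4]=[N:6][C@@H:2]([N+](=O)[O-])[C@@H:9]1C`

`FC(F)(F)c1ccc([N:7]=[N+:4]=[N-:6])cc1.C/[CH:9]=[CH:2]/[N+](=O)[O-]>>C[C@H:9]1[N:7](c2ccc(C(F)(F)F)cc2)[N:4]=[N:6][C@@H:2]1[N+](=O)[O-]`

Read from left to right, both reactions drawn here are of one class: each is a 1,3-dipolar cycloaddition of an azide to an alkene.

The trimethylsilyl member and the 4-(trifluoromethyl)phenyl member differ in one group, the group on N7 of the azide. In the trimethylsilyl member, N7 is bonded to a silicon atom that carries three methyl groups. In the 4-(trifluoromethyl)phenyl member, N7 is bonded to a carbon of a benzene ring, and the trifluoromethyl group stands on the ring carbon para to that position. Each azide is a chain of three nitrogens, N7, N4 and N6, drawn with a positive formal charge on N4 and a negative formal charge on N6. The partner is the same molecule in both members: a propene with a nitro group on C2 and a methyl group on C9, the two groups trans across the C9-C2 double bond. Two bonds form in each reaction, N7-C9 and N6-C2, and C9-C2 and N7-N4 each drop to a single bond. No bond is drawn as broken. The varied group therefore sits directly on an atom that receives a new bond, N7. Each product is a five-membered ring of N7, N4, N6, C2 and C9, with a double bond between N4 and N6. In it the nitro group stands on C2, the methyl group on C9, and the varied group on N7, which is also bonded to N4 and C9.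

The energies at both levels rest on the geometries optimised at B3LYP-D3(BJ)/def2-SVP; no lower barrier is named where the two lie within 1.0 kcal/mol; both members' barriers are counted from the separated molecules; every barrier below is an electronic energy in the gas phase. At B3LYP/def2-SVP the calculation gives 22.0 kcal/mol for the trimethylsilyl member and 20.8 kcal/mol for the 4-(trifluoromethyl)phenyl member: the two lie 1.2 kcal/mol apart, and the 4-(trifluoromethyl)phenyl member has the lower barrier. At B3LYP-D3(BJ)/def2-SVP, the trimethylsilyl member has a barrier of 12.6 kcal/mol and the 4-(trifluoromethyl)phenyl member one of 12.8 kcal/mol; the gap, 0.2 kcal/mol, is too close to call. The barriers move by -9.4 kcal/mol for the trimethylsilyl member and by -8.0 kcal/mol for the 4-(trifluoromethyl)phenyl member between B3LYP/def2-SVP and B3LYP-D3(BJ)/def2-SVP: the gap (the 4-(trifluoromethyl)phenyl member's barrier less the trimethylsilyl member's) goes from -1.2 kcal/mol to +0.2 kcal/mol and so moves by 1.4 kcal/mol. For the 490 pairs counted in this class, which 505 reactions make up, a single barrier moves by a median of 7.5 kcal/mol, the gap of a pair by a median of 0.6 kcal/mol, signs left aside; eight of ten gaps stay within 1.3 kcal/mol; of the 267 pairs whose gap is called at B3LYP/def2-SVP, the order at B3LYP-D3(BJ)/def2-SVP is the same in 218, the reverse in 1 and too close to call in 48; this pair is one of those counted. Turning to a further pair of the class, carry the gap over from B3LYP/def2-SVP to B3LYP-D3(BJ)/def2-SVP unchanged and allow 1.3 kcal/mol, which covers eight cases of ten; a barrier by itself moves by 7.5 kcal/mol in the median, at least twice as far as a gap (0.6 kcal/mol); these numbers are on the change of level alone, not on how true either level is. Here the gap moves by 1.4 kcal/mol, which is beyond the allowance of 1.3 kcal/mol; the pair's order, called at B3LYP/def2-SVP, comes too close to call at B3LYP-D3(BJ)/def2-SVP.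

How often such an estimate holds was counted on some computed cases of the class; for further cases it may hold less often.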